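The question is which bonds change between the two sides of `c1coc([C:4]2=[CH:7][CH2:5][N:6]=[N:8][CH2:2]2)c1>>c1coc([C:4]([CH:7]=[CH2:5])=[CH2:2])c1.[N:8]#[N:6]`, and between which labelled atoms. A furyl group, joined through the furan carbon next to the ring oxygen, sits on C4, and C4 stands next to the reacting carbon C2; C2 and C5, the two carbons that hold the nitrogens, are methylene carbons and carry no substituent. The step drawn here, read from left to right, is a retro-Diels-Alder loss of dinitrogen from a 3,6-dihydropyridazine to a diene. The reactant `[CH:7]1=[C:4](c2ccco2)[CH2:2][N:8]=[N:6][CH2:5]1` has a six-membered ring of four carbons and two nitrogens, with one carbon-carbon double bond and one nitrogen-nitrogen double bond. In that ring N8 is bonded to C2, N6 is bonded to C5, and C4 is double-bonded to C7, which carries one hydrogen. The product side holds two molecules: dinitrogen `[N:8]#[N:6]` and the open-chain diene `[CH2:5]=[CH:7][C:4](=[CH2:2])c1ccco1`. Two bonds break, C2-N8 and C5-N6. C2-C4 rises to a double bond, C7-C5 rises to a double bond and N6-N8 rises to a triple bond, while C4-C7 drops to a single bond. In the diene, C4 is an inner carbon bearing the furyl group, and C2 and C5 are the methylene ends. By reaction energy is meant the difference between the separate, relaxed molecules of the two sides; one set of geometries, optimised at B3LYP-D3(BJ)/def2-SVP, serves both levels; electronic energies in the gas phase are used throughout. This step's reaction energy reads -34.3 kcal/mol at M06-2X/def2-TZVP and -33.6 kcal/mol at ωB97M-V/def2-TZVP; that is a shift of +0.7 kcal/mol. Within the class, over 345 counted steps, the shift has a median of +1.1 kcal/mol, eight of ten from +0.6 kcal/mol to +1.8 kcal/mol; among those counted, this step lies inside that span. As to a further step of the class, the class's rule gives its reaction energy at ωB97M-V/def2-TZVP as the one at M06-2X/def2-TZVP plus 1.1 kcal/mol, allowing 0.7 kcal/mol, that span's farthest reach from its median; the margin is on the shift between the two levels alone, not on how accurate either level is. This step by the rule: -34.3 kcal/mol plus 1.1 kcal/mol comes to -33.2 kcal/mol, against -33.6 kcal/mol at ωB97M-V/def2-TZVP, 0.4 kcal/mol away, inside the margin.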